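The azide `C[N:3]=[N+:1]=[N-:4]` carries a methyl group on N3, one of its two end nitrogens, while the other end, N4, bears no substituent. The central N1 is drawn with a formal positive charge and N4 with a formal negative charge. The alkene `C1CC[C:7](=[CH2:8])C1` has its double bond C8-C7 outside a saturated five-membered carbon ring. C8 is an unsubstituted methylene end with two hydrogens. C7 is a ring carbon with no hydrogen, and two ring methylene groups stand next to it. The two molecules join through both ends of the azide: N3-C8 forms at the methylene end, and N4-C7 forms at the ring carbon. C8-C7 drops to a single bond, and N3-N1 drops to a single bond as well. The product `C[N:3]1[N:1]=[N:4][C:7]2(CCCC2)[CH2:8]1` has a new five-membered ring made of N3, N1, N4, C7 and C8, with a double bond between N1 and N4, and it is drawn neutral at every atom. N3 now bears the methyl group and C8, and C7 bears N4 and C8 beside its two neighbours in the carbon ring. We have computed 35 reactions of this reaction's class ourselves and counted them into a card (a summary in numbers, counted over reactions of one class); as drawn, each of them is a 1,3-dipolar cycloaddition of an azide to an alkene; all of them pair an azide with 1,1-dicyanoethene or a 1,1-disubstituted alkene; for each the path counted is the one that bonds the substituted carbon of the alkene to the terminal nitrogen of the azide. The setting: electronic energy, ωB97M-V/def2-TZVP//B3LYP-D3(BJ)/def2-SVP, the gas phase; a barrier is measured from the separated molecules. The card's barriers: median 17.1 kcal/mol; eight in ten from 15.1 kcal/mol to 22.0 kcal/mol. Tried on its own members, each left out in turn, the median of the others misses the calculated barrier by 2.6 kcal/mol on the mean; 51% of these estimates lie within two kcal/mol. Made without this reaction, the estimate is 16.9 kcal/mol. Computed, this reaction's barrier comes to 21.5 kcal/mol. Against the card's middle eight tenths this barrier lies inside the span. By 4.6 kcal/mol the estimate is too low: a miss larger than the card's mean error, 2.6 kcal/mol. At the saddle point, N3-C8 measures 1.92 Å to 2.16 Å in eight of ten of the card's reactions, 2.04 Å by the card's estimate and 2.14 Å in the calculation; N4-C7 measures 2.17 Å to 2.38 Å in eight of ten of the card's reactions, 2.27 Å by the card's estimate and 2.20 Å in the calculation. N4-C7 is the longer of the two forming bonds in the card's estimate and in the calculation alike.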